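Which bonds have to be made and broken in `C=[C:9](C[N:2]=[C:4](N)N)[NH2:3]>>C=[C:9]1C[N:2]1[C:4](N)(N)[NH2:3]`?

This step has to make two bonds, C4-N3 and C9-N2, and has to break one, C9-N3, and C4-N2 drops to a single bond. The steps of its class are taken from two public data sets and computed anew: those in which the same pattern of bonds between the same elements forms, breaks and changes in order.

Now read the reactant along its chain. It is open, with no ring, and neither side of the step carries a formal charge. A methylene carbon at one end is joined by a double bond to C9. C9 also bears the amino group whose nitrogen is N3, and a saturated carbon, the link, which leads on to N2. N2 has two neighbours, the link and C4, and bears no hydrogen. Its bond to C4 is drawn double. C4 carries two further amino groups, and these keep their bonds to C4 on both sides of the arrow. N3 bears two hydrogens in the reactant and two in the product: no hydrogen changes place. The nitrogen N3 leaves C9 for C4, and C9 takes up N2 in its place. At the saddle point the reacting atoms C9, N3, C4 and N2 form a ring of four atoms.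

The product has a three-membered ring, made of C9, N2 and the link carbon, and the methylene carbon stands outside it, double-bonded to C9. C4 now bears four nitrogens, N2, N3 and the two amino groups, all by single bonds.

The geometries come from B3LYP-D3(BJ)/def2-SVP; the barriers, electronic energies in the gas phase, count from the minimum at the reactant end of the path. The barrier of this step: 93.3 kcal/mol at M06-2X/def2-TZVP; 91.9 kcal/mol at ωB97M-V/def2-TZVP; the move, -1.4 kcal/mol. Of its class 101 steps are computed alike: for them that move has a median of -0.8 kcal/mol, and eight of ten lie between -1.9 kcal/mol and +0.4 kcal/mol: this step lies inside that span. For a next step of this class computed alike: add the class's median to the barrier at M06-2X/def2-TZVP and allow for 1.2 kcal/mol: in eight of ten or more of these steps the sum lay that near the barrier at ωB97M-V/def2-TZVP. For this step too the sum came within the allowance: 92.5 kcal/mol, 0.6 kcal/mol from its barrier at ωB97M-V/def2-TZVP; without the median added the miss is 1.4 kcal/mol; this step is itself among the 101 steps counted.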